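In `C[C:8]#[N+:1][N-:6]/[C:4](C)=[N:9]/c1cccc(C#N)c1>>C[c:8]1[n:1][n:6][c:4](C)[n:9]1-c1cccc(C#N)c1` the bond to be made is C8-N9, and no bond has to be broken outright. As drawn, from left to right, this step is a ring closure of an N-imidoyl nitrile imine to a 4H-1,2,4-triazole. The reactant is an open chain of five atoms, C8, N1, N6, C4 and N9, and its two ends are the atoms to be joined. At one end, C8 carries a methyl group and a triple bond to N1. N1 bears a formal positive charge, and its neighbour N6 bears a formal negative charge. N6 is joined by a single bond to C4, which carries the second methyl group and a double bond to N9. At the other end, N9 carries a phenyl ring with a cyano group in the meta position. In the same step the triple bond C8-N1 becomes a double bond, N6-C4 rises to a double bond, and C4-N9 drops to a single bond. The drawing of the product has a new five-membered ring, closed by C8-N9, and shows neither of the formal charges. In that ring N9 bears the aryl group and is singly bonded to both C8 and C4, while C8 bears its methyl group and a double bond to N1. Electronic energies in the gas phase, barriers from the reactant at its lowest located minimum; both levels on geometries from B3LYP-D3(BJ)/def2-SVP. At B3LYP/def2-SVP this step's barrier is 6.9 kcal/mol, at B3LYP-D3(BJ)/def2-SVP 5.5 kcal/mol: a move by -1.4 kcal/mol. The median move among 65 steps of its class computed alike is -1.5 kcal/mol; eight of ten of those steps lie between -1.7 kcal/mol and -1.1 kcal/mol: this step lies inside that span. Take the barrier at B3LYP/def2-SVP of a next step computed alike and add the median of its class; the barrier at B3LYP-D3(BJ)/def2-SVP should lie within 0.4 kcal/mol of that: among the steps counted the allowance covered eight of ten or more. The bare distance between this step's two barriers is 1.4 kcal/mol; with the median added the sum reads 5.4 kcal/mol and misses by 0.1 kcal/mol: within the allowance. This step belongs to the 65 steps counted.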